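At what point of its path does the saddle point of the step `FC(F)(F)[C:2]1=[C:7](c2ccc(Br)cc2)[C@H:3]2CC[C@@H:6]1[C:8]2=[O:5]>>[O+:5]#[C-:8].FC(F)(F)[C:2]1=[CH:6]CC[CH:3]=[C:7]1c1ccc(Br)cc1` lie, and where does that place it among the steps of its class?

The bonds to be broken are C3-C8 and C6-C8, the two links that hold the carbonyl carbon C8 in the reactant. No bond forms between atoms that were apart; everything else is a change of order among bonds already present. C3-C7 rises to a double bond, C2-C6 rises to a double bond, and C7-C2 drops to a single bond. C8-O5, a double bond in the ketone, is the triple bond of carbon monoxide in the product, drawn with a positive formal charge on O5 and a negative one on C8. The step drawn here, read from left to right, is a cheletropic loss of carbon monoxide from a cyclic ketone to a diene.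

The reactant is a bridged bicycle of seven ring carbons. Its two bridgehead carbons, C3 and C6, are joined by three bridges: the carbonyl carbon C8 alone, the alkene pair C7 and C2, and a chain of two methylene groups. Each bridgehead also carries one hydrogen, and each is a stereocentre as drawn. C8 bears nothing beyond O5 and the two bridgeheads, so the departing molecule takes away the whole one-carbon bridge and leaves no substituent behind. Both alkene carbons are substituted: C2 bears the trifluoromethyl group and C7 a para-bromophenyl group. These groups stand next to the breaking bonds and not on their atoms: C3 is bonded to C7, the carbon with the para-bromophenyl group, and C6 is bonded to C2, the carbon with the trifluoromethyl group. The two bridgeheads thus differ as drawn, and C3-C8 and C6-C8 are two different bonds.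

The products are carbon monoxide and a ring of six carbons holding a conjugated pair of double bonds. Around that ring the sequence runs C3, C7, C2, C6, then the two methylene groups back to C3. The inner diene carbons C7 and C2 keep their two groups, and the outer ones, C3 and C6, each keep their hydrogen. The diene has no stereocentre as drawn.

Energies are electronic, at B3LYP-D3(BJ)/def2-SVP in the gas phase, counted from the minimum at the reactant end of the path; how far a bond has come means the share made of its change in Wiberg bond order between the path's two ends. This step's barrier is 35.3 kcal/mol and its reaction energy +8.4 kcal/mol. The saddle point in numbers: C3-C8 2.08 Å (bond order 0.40) and C6-C8 2.12 Å (bond order 0.38). There the two breaking bonds have come 57% of their way on the mean; in its class, 333 steps computed alike, the median is 58% and eight of ten lie between 56% and 60%: this step lies at the lower edge of that span, within a point of its end. Halved at the median of their reaction energies, +28.4 kcal/mol, these steps show a median of 57% at the saddle points of the less uphill half and of 58% in the other half: within a point of each other: in this class the two halves do not part; this step is of the less uphill half. Three classes computed alike, in the order of their median reaction energies, each with that median and with the median of how far the bonds have come at its saddle points: a Curtius rearrangement, 165 steps: -47.7 kcal/mol, 35%; a transfer of two hydrogens from an amine borane to a carbonyl group, 97 steps: -15.3 kcal/mol, 38%; this step's class, 333 steps: +28.4 kcal/mol, 58%. In this step's class the bonds have come within 2 points of the class's median in eight of ten or more of the steps: so much to allow for on a next step of the class. At the more reliable ωB97M-V/def2-TZVP the median reaction energy for the Curtius rearrangement would be about -56 kcal/mol in place of -47.7 kcal/mol.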